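On seeing `c1ccc(-c2cc(-c3ccccc3)c3cc([S@@:4]([CH2:5][CH:2]=[CH2:8])=[O:7])ccc3n2)cc1>>c1([S:4][O:7][CH2:8][CH:2]=[CH2:5])cc2c(cc1)nc(-c1ccccc1)cc2-c1ccccc1`, the forecaster reasoned that the allyl unit would be transposed and that sulfur would drop from the sulfoxide level to a divalent sulfenate.

The reaction is a [2,3]-sigmatropic shift of an allyl sulfoxide.

Which bonds change in the drawing? In the reactant, S4 carries O7, the aryl ring and C5. C5 is the methylene carbon of the allyl group, joined to C2, and C2 is double-bonded to the terminal carbon C8. In the product, O7 stands between S4 and C8, and C5 is the terminal alkene carbon. So C8-O7 forms, C5-S4 breaks, S4-O7 becomes a single bond, C2-C5 rises to a double bond and C8-C2 drops to a single bond.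

What should set the height of the barrier? The forecaster reasoned that a fairly strong sulfur-oxygen bond of multiple type would become a weak single bond. It thought that the carbon-oxygen bond gained would not compensate. The aryl group on S4 is a quinoline bearing two phenyl groups. The forecaster judged that this ring should lower the barrier slightly, since the divalent sulfur of the product would conjugate with it.

How long should the two partial bonds be? The forecaster reasoned that sulfur was a large atom with a soft bond to carbon, so C5-S4 should be easy to elongate. It expected C8-O7 to remain long compared with its final length. The forecaster concluded with one figure for the barrier and one length for each partial bond.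

How high is the barrier in the calculation? The source of energies and coordinates is OrbMol v2, a neural network potential. Gas-phase electronic energy is meant, counted from the minimum at the start of the path, save where noted. The reactant faces a barrier of 24.9 kcal/mol. The blind guess of 21.0 kcal/mol for the barrier came out 3.9 kcal/mol too low. The path began from a single starting conformer.

What do the reacting bonds look like at the top of that barrier? Bond orders are Wiberg's, by GFN2-xTB. The two bonds that form and break show C8-O7 with a bond order of 0.37 at the saddle point and C5-S4 with a bond order of 0.35. The remaining three show S4-O7 with a bond order of 1.59, C2-C5 with a bond order of 1.51 and C8-C2 with a bond order of 1.42.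

And the carbon-sulfur distance? The computation gives C5-S4 of length 1.84 Å at the reactant end and C5-S4 measuring 2.42 Å at the saddle. The forecast of 2.40 Å for C5-S4 lay 0.02 Å too short.

Last comes the carbon-oxygen distance. The optimised structures have a C8-O7 length of 1.98 Å at the saddle and C8-O7 measuring 1.44 Å at the product end of the path. The blind forecast of 2.08 Å for C8-O7 at the transition state was 0.10 Å too long. The potential stands in for ωB97M-V in def2-TZVPD. To agree with DFT on steps of this kind, the energy of the saddle point was lowered by three tenths of a kcal/mol.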